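`C[Si](C)(C)C[C@@H:3]1[CH2:7][O:8][C:4]1=O`

Take the bonds to be made and broken among C3, C4, C7 and O8 in this step: `C[Si](C)(C)C[C@@H:3]1[CH2:7][O:8][C:4]1=O>>C[Si](C)(C)C[CH:3]=[C:4]=O.[CH2:7]=[O:8]`. The step drawn here, read from left to right, is a [2+2] cycloreversion of a beta-lactone to a ketene and a carbonyl compound.

Start on the left. The reactant holds a four-membered ring, with its atoms in the order C3, C7, O8, C4, and C4 closes the ring back to C3. C4 is the carbonyl carbon of the lactone: it carries an oxygen by a double bond outside the ring, and its ring partner on the other side is O8. What sits at the other ring carbons? C3 bears one hydrogen and a trimethylsilylmethyl group, and it is the one stereocentre of the molecule. C7 is a methylene carbon, bearing two hydrogens. The silicon, with its three methyl groups, stands on the side chain, one carbon away from the ring.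

Now the bonds. Which ones are lost? Two, both in the ring: C3-C7 breaks and O8-C4 breaks. Does any bond form between atoms that were apart? None does. The two remaining ring bonds are C3-C4 and C7-O8, and each rises to a double bond. What do you get on the right? Two molecules. C3-C4 is the new double bond of the ketene, where C4 now carries two double bonds and C3 bears its hydrogen and the side chain, with the stereocentre gone. C7-O8 is the new double bond of formaldehyde.

Geometries from B3LYP-D3(BJ)/def2-SVP; on them electronic energies in the gas phase, barriers from the reactant at its lowest located minimum. This step's barrier reads 56.1 kcal/mol at B3LYP/def2-SVP and 56.1 kcal/mol at B3LYP-D3(BJ)/def2-SVP, a move by 0.0 kcal/mol. For that change the class's median is -0.6 kcal/mol over 161 steps computed alike; eight of ten lie between -1.1 kcal/mol and 0.0 kcal/mol; this step lies at the upper edge of that span. The barrier at B3LYP/def2-SVP with the class's median added came within 0.6 kcal/mol of the barrier at B3LYP-D3(BJ)/def2-SVP in eight of ten or more of these steps: allow for as much on a next step of the class. For this step too the sum came within the allowance: 55.5 kcal/mol, 0.6 kcal/mol from its barrier at B3LYP-D3(BJ)/def2-SVP.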